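Start with the groups at the reacting atoms, and read them off this drawing: `COC(=O)Oc1ccc[c:2]([C:6](=O)[N:9]=[N+:8]=[N-:5])c1>>COC(=O)Oc1ccc[c:2]([N:9]=[C:6]=O)c1.[N:8]#[N:5]`. As drawn, from left to right, this step is a Curtius rearrangement. What sits on the left? You have one molecule, `COC(=O)Oc1ccc[c:2]([C:6](=O)[N:9]=[N+:8]=[N-:5])c1`, a benzene ring with two substituents. On ring carbon C2 stands the acyl azide group: C2 carries the carbonyl carbon C6, C6 carries a doubly bonded oxygen and the nitrogen N9, and N9 opens a chain of three nitrogens, N9, N8 and N5. As drawn, N8 bears a positive formal charge and N5 a negative one. The other substituent is a methyl carbonate group, joined through an oxygen to a ring carbon meta to C2, with one ring carbon bearing hydrogen between them. And what sits on the right? You have two molecules. One is the aryl isocyanate `COC(=O)Oc1ccc[c:2]([N:9]=[C:6]=O)c1`, which carries no formal charges; the other is dinitrogen `[N:8]#[N:5]`, made of N8 and N5. Which bond is new? C2-N9 forms, and the ring carbon C2 now carries a nitrogen where the left side has a carbon. Which bonds are gone? C2-C6 breaks, and N9-N8 breaks. Two further bonds change their drawn order. C6-N9, drawn single on the left, rises to a double bond in the isocyanate group. N8-N5, drawn double on the left, is a triple bond on the right. What surrounds N9 on the right? It is bonded to C2 and to C6, and C6 is bonded to N9 and the oxygen.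

Both levels are run on one set of geometries, from B3LYP-D3(BJ)/def2-SVP; all energies are electronic energies in the gas phase; by reaction energy is meant the difference between the separate, relaxed molecules of the two sides. For this step the calculation gives a reaction energy of -44.1 kcal/mol at B3LYP-D3(BJ)/def2-SVP and of -48.8 kcal/mol at B3LYP-D3(BJ)/def2-TZVP; the shift is -4.7 kcal/mol. Among the 224 steps counted for this class, the shift has a median of -4.8 kcal/mol, eight of ten from -5.4 kcal/mol to -4.5 kcal/mol; this step, one of those counted, lies inside that span. For a further step of this class, take 4.8 kcal/mol off the value at B3LYP-D3(BJ)/def2-SVP, and the result estimates its reaction energy at B3LYP-D3(BJ)/def2-TZVP, allowing 0.6 kcal/mol, that span's farthest reach from its median; such a margin covers the move from one level to the other and says nothing of the error left at the second. This step by the rule: -44.1 kcal/mol less 4.8 kcal/mol comes to -48.9 kcal/mol, against -48.8 kcal/mol at B3LYP-D3(BJ)/def2-TZVP, 0.1 kcal/mol away, inside the margin.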